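The forecaster could see the drawn structures, the list of bonds that change, and the method and medium to be used; it could see no energy, no length and no bond order from the calculation. The structures themselves say a good deal. The reactant `N#C[C:3](=O)[CH2:1][CH:6]=O` carries a cyano group on the carbonyl carbon C3, a methylene carbon C1 next to it, and an aldehyde carbon C6 that bears H6. The products are `O=[C:6]=[CH2:1]` and `N#C[CH:3]=O`. To get from one side to the other, C3-H6 forms, C6-H6 breaks and C1-C3 breaks, while C1-C6 rises to a double bond. The atoms C1, C3, H6 and C6 make up the four reacting centres, and the molecule splits into two fragments.

From this the forecaster reasoned that a hydrogen shift across a four-membered arrangement, coupled to the cleavage of a carbon-carbon bond, would suffer from poor orbital alignment and a cramped geometry. It expected a very high barrier on that ground. The forecaster thought that the cyano group on C3 should make this carbon ready to accept the hydrogen as a hydride-like species, and that this should take something off the barrier. The forecaster argued that the making of two fragments, one of them a high-energy cumulene, would cost energy, so that the saddle point should lie toward the product side. It therefore expected a late transition state. For the migrating hydrogen it pictured both bonds as strongly stretched, and it guessed that the two distances to H6 would be close to each other, with the one to C6 slightly the shorter.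

The geometry of the saddle point comes first. On the side of the new bond, the optimised structure has a C3-H6 distance of 1.28 Å at the transition state, which may be set beside a C3-H6 distance of 1.11 Å at the product end of the path. The blind forecast of 1.42 Å for C3-H6 at the transition state came out 0.14 Å too long, which counts as a hit. The bond that gives up the hydrogen starts from a C6-H6 distance of 1.12 Å at the reactant end of the path, and the saddle point shows a C6-H6 distance of 1.75 Å at the transition state. On this second distance, the forecast of 1.38 Å for C6-H6 came out 0.37 Å too short. For the carbon-carbon bond the calculation has a C1-C3 distance of 1.51 Å at the reactant end of the path and a C1-C3 distance of 1.67 Å at the transition state.

Lengths alone do not tell how far each bond has come, and bond orders are the next thing to ask for; the charges are IAO charges and the bond orders are of Wiberg's kind, in the IAO basis, at B3LYP-D3(BJ)/def2-SVP. By this measure C3-H6 has covered 67% of the way to its product bond order at the transition state, and C6-H6 has covered 79% of the way to its product bond order. For the third bond, C1-C3 has covered 26% of the way to its product bond order. The sequence along the path is of the same kind: along the path C6-H6 and C3-H6 change together, and along the path C6-H6 changes before C1-C3. Along the path the bonds change in one stage. The bond between C1 and C6, which is to become part of the cumulene, shows a bond order of 1.16 for C1-C6 at the transition state. The charge on the migrating atom is given as 0.10 e on H6 at the reactant end of the path and 0.02 e on H6 at the transition state. Averaged over the bonds, the three forming and breaking bonds have made 57% of their change in bond order on average, and the calculation attaches a synchronicity of 0.73 at the transition state. As to where the saddle point lies on the path, the blind forecast that the transition state would be late does not hold: the saddle point is central.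

What remains is the height of the saddle point. For the energies, what follows is electronic energy at ωB97M-V/def2-TZVP on geometries from B3LYP-D3(BJ)/def2-SVP in the gas phase wherever nothing else is named, with each barrier counted from the minimum at the reactant end of the path. The fragmentation itself comes with a reaction energy of 21.2 kcal/mol in electronic energy between the minima at the two ends of the path at ωB97M-V/def2-TZVP//B3LYP-D3(BJ)/def2-SVP in the gas phase. The climb from the keto aldehyde to the four-membered saddle point is a barrier in electronic energy above the minimum at the reactant end of the path at ωB97M-V/def2-TZVP//B3LYP-D3(BJ)/def2-SVP in the gas phase that comes to 69.4 kcal/mol. The blind forecast of 68.0 kcal/mol for the barrier in electronic energy above the minimum at the reactant end of the path at ωB97M-V/def2-TZVP//B3LYP-D3(BJ)/def2-SVP in the gas phase came out 1.4 kcal/mol too low, which counts as a hit.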